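`CCc1cc(C#N)c(C(F)(F)F)[c:6]c1N(C[CH:2]=[CH2:5])C(=O)[C@]1(C)CC(C(F)(F)F)=NN1`

Two bonds concern you in this step, C5-C6 and C5-C2, and here they are as drawn: `CCc1cc(C#N)c(C(F)(F)F)[c:6]c1N(C[CH:2]=[CH2:5])C(=O)[C@]1(C)CC(C(F)(F)F)=NN1>>CCc1cc(C#N)c(C(F)(F)F)[c:6]2c1N(C(=O)[C@]1(C)CC(C(F)(F)F)=NN1)C[CH:2][CH2:5]2`. In kind, the step is a six-membered ring closure by an aryl radical on an allyl group. What has to be made? One new bond, C5-C6, joining the aryl carbon C6 to C5, the methylene end of the allyl group. What has to be broken? Nothing outright: C5-C2 is drawn as a double bond on the left, and on the right C5-C2 drops to a single bond.

Which groups stand next to the reacting atoms? C6 has an open valence and is bonded to two ring carbons: one bears the trifluoromethyl group, the other the nitrogen. That nitrogen also carries a carbonyl group and the allyl chain, whose methylene group links it to C2. On the right, C2 holds the unpaired electron.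

Now you have two questions about geometry. How close are C5 and C6 at the transition state, and how much has C5-C2 stretched there? Take the left-hand structure: the computation yields C5-C2 measuring 1.32 Å at the start of the path. The saddle point shows C5-C6 at 2.32 Å in the transition state, alongside C5-C2 measuring 1.35 Å at the saddle point. Turn to the right-hand structure, and the computed geometry has C5-C6 of length 1.52 Å at the product end of the path, alongside C5-C2 measuring 1.50 Å at the product end of the path.

How large is the barrier? For the energies, numbers mean gas-phase electronic energy, measured from the minimum at the start of the path. The origin of both geometries and energies is OrbMol v2, a neural network potential. This step has a 5.5 kcal/mol barrier. And where does the step finish? The computation finds a reaction energy of -35.0 kcal/mol from the first minimum to the last. The barrier comes from a single starting conformer. The potential was fitted to ωB97M-V with def2-TZVPD.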